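Which groups sit on the reacting atoms of `C/[CH:7]=[CH:8]/[CH:1]=[CH2:6].Fc1cc(F)cc([CH:2]=[O:3])c1>>C[C@@H:7]1[CH:8]=[CH:1][CH2:6][C@@H:2](c2cc(F)cc(F)c2)[O:3]1`? C7 carries a methyl group and C6 is a bare methylene end. C2 carries a hydrogen and a phenyl ring with fluorines at both meta positions. O3 has no substituent beyond C2. C6-C2 forms and C7-O3 forms, so the product holds a six-membered ring with one oxygen. C2-O3 drops to a single bond. C6-C1 drops to a single bond, C8-C7 drops to a single bond, and C1-C8 rises to a double bond.

The step drawn here, read from left to right, is a hetero-Diels-Alder reaction of a diene with a heterodienophile.

What could be said of the height before any calculation? The forecaster reasoned that a carbonyl is a poorer partner than an alkene for this diene because its carbon-oxygen pi bond is strong. It thought the two fluorines should help the attack only modestly. It also expected the methyl group to cost energy in reaching the s-cis shape, but that was a mistake, since the methyl of this E diene points outward and does not hinder that shape. The forecaster concluded that the barrier should lie somewhat above that of an all-carbon cycloaddition. It expected a downhill reaction by considerably less than with an alkene partner. The forecaster argued that one strong pi bond, along with a pi bond of the diene, would be traded for two sigma bonds and that conjugation between ring and carbonyl would be lost.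

A number needs its terms stated. Energies are given in electronic energy at ωB97M-V/def2-TZVP//B3LYP-D3(BJ)/def2-SVP in the gas phase and a barrier is counted from the separated molecules, unless something else is named. The path computed for this step runs through the exo saddle point, though the endo one is lower in energy.

How high, then, is the saddle point? The calculation gives a 22.4 kcal/mol barrier above the separated molecules, in electronic energy at ωB97M-V/def2-TZVP//B3LYP-D3(BJ)/def2-SVP in the gas phase. The blind forecast of 25.0 kcal/mol for the barrier in electronic energy above the separated molecules at ωB97M-V/def2-TZVP//B3LYP-D3(BJ)/def2-SVP in the gas phase lies 2.6 kcal/mol over the calculated value.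

Does that figure stand once the nuclei are allowed to vibrate? The saddle point now sits at a 24.2 kcal/mol barrier above the separated molecules, in electronic energy with zero-point energy at ωB97M-V/def2-TZVP//B3LYP-D3(BJ)/def2-SVP in the gas phase. Thermal terms bring a 23.3 kcal/mol barrier above the separated molecules, in enthalpy at ωB97M-V/def2-TZVP//B3LYP-D3(BJ)/def2-SVP in the gas phase.

The free energy of activation is the difference in Gibbs free energy between the saddle point and the starting molecules, the quantity that enters a rate expression. The harmonic treatment places it at a 37.2 kcal/mol barrier above the separated molecules, in free energy (harmonic, 1 atm) at ωB97M-V/def2-TZVP//B3LYP-D3(BJ)/def2-SVP in the gas phase. The treatment of the low modes has to be checked, and it yields a 38.3 kcal/mol barrier above the separated molecules, in free energy (low modes after Grimme, 1 atm) at ωB97M-V/def2-TZVP//B3LYP-D3(BJ)/def2-SVP in the gas phase. A change of standard state leaves a 35.3 kcal/mol barrier above the separated molecules, in free energy (harmonic, 1 M) at ωB97M-V/def2-TZVP//B3LYP-D3(BJ)/def2-SVP in the gas phase, and the same change on the low-mode treatment leaves a 36.4 kcal/mol barrier above the separated molecules, in free energy (low modes after Grimme, 1 M) at ωB97M-V/def2-TZVP//B3LYP-D3(BJ)/def2-SVP in the gas phase.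

And how much depends on the method? Level after level on the same structures (the saddle point and the minima on both sides, from B3LYP-D3(BJ)/def2-SVP), the barrier in electronic energy above the separated molecules in the gas phase reads 17.8 kcal/mol at B3LYP-D3(BJ)/def2-SVP, 26.0 kcal/mol at B3LYP/6-31G(d), 22.4 kcal/mol at M06-2X/def2-TZVP, 18.0 kcal/mol at PBE0-D3(BJ)/def2-TZVP and 22.4 kcal/mol at ωB97M-V/def2-TZVP.

How far does each step away from the geometry's own method move the barrier? In electronic energy in the gas phase, the change from B3LYP-D3(BJ)/def2-SVP to B3LYP/6-31G(d)//B3LYP-D3(BJ)/def2-SVP raises the barrier, counted from the separated molecules, by 8.2 kcal/mol. Likewise, in electronic energy in the gas phase, the change from B3LYP-D3(BJ)/def2-SVP to M06-2X/def2-TZVP//B3LYP-D3(BJ)/def2-SVP raises the barrier, counted from the separated molecules, by 4.6 kcal/mol. Then, in electronic energy in the gas phase, the change from B3LYP-D3(BJ)/def2-SVP to PBE0-D3(BJ)/def2-TZVP//B3LYP-D3(BJ)/def2-SVP moves the barrier, counted from the separated molecules, by 0.2 kcal/mol: the two values count as about the same.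

Where does the step lead? The path closes with a -23.3 kcal/mol reaction energy between the minima at the two ends of the path, in electronic energy at ωB97M-V/def2-TZVP//B3LYP-D3(BJ)/def2-SVP in the gas phase. The geometry's method reports a -18.8 kcal/mol reaction energy between the minima at the two ends of the path, in electronic energy at B3LYP-D3(BJ)/def2-SVP in the gas phase. The separated species show a -25.9 kcal/mol reaction energy between the separate, relaxed molecules of the two sides, in electronic energy at ωB97M-V/def2-TZVP//B3LYP-D3(BJ)/def2-SVP in the gas phase. The blind forecast of -14.0 kcal/mol for the reaction energy in electronic energy between the separate, relaxed molecules of the two sides at ωB97M-V/def2-TZVP//B3LYP-D3(BJ)/def2-SVP in the gas phase lies 11.9 kcal/mol over the calculated value.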